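Let us put the step on the board and read it from left to right: `c1ccc([N+:7](=[CH2:8])[O-:1])cc1.FC(F)[C:4]#[CH:3]>>FC(F)[C:4]1=[CH:3][CH2:8][N:7](c2ccccc2)[O:1]1`.

Two bonds have to be made: C8-C3 and O1-C4. Neither partner loses an atom. C8-N7 is drawn double on the left and drops to a single bond on the right. C3-C4 is a triple bond on the left and a double bond on the right. The formal plus on N7 and the formal minus on O1 are gone from the right-hand structure. The atoms O1, N7, C8, C3 and C4 are joined in a five-membered ring, with the phenyl group still on N7 and the difluoromethyl group on C4.

As drawn, from left to right, this step is a 1,3-dipolar cycloaddition of a nitrone to an alkyne.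

Now the question we actually came for: how high is the pass between the two ends of this path? As soon as we ask it, others join it. Counted from where? In what kind of energy? With which level of theory? One saddle point can carry several barrier numbers, all of them correct, and we want to see them side by side. What becomes of the number when the geometries stay as they are and only the level changes?

Let us fix our terms: energies are given in electronic energy at ωB97M-V/def2-TZVP//B3LYP-D3(BJ)/def2-SVP in the gas phase, unless something else is named, and a barrier is counted from the complex of the two partners. The saddle point of our step carries a barrier of 12.3 kcal/mol in electronic energy above the complex of the two partners at ωB97M-V/def2-TZVP//B3LYP-D3(BJ)/def2-SVP in the gas phase.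

Now we leave every geometry alone and change only the level that evaluates the energy. On the geometries optimised at B3LYP-D3(BJ)/def2-SVP, the saddle point's and those of the minima on both sides, the barrier in electronic energy above the complex of the two partners in the gas phase comes to 9.2 kcal/mol at B3LYP-D3(BJ)/def2-SVP, 9.9 kcal/mol at B3LYP/6-31G(d), 8.2 kcal/mol at B3LYP-D3(BJ)/6-31G(d), 10.5 kcal/mol at M06-2X/6-31G(d) and 12.3 kcal/mol at ωB97M-V/def2-TZVP.

We take the level that made the geometries as our point of comparison and go through three of the others, one at a time. First, set against B3LYP-D3(BJ)/def2-SVP, B3LYP/6-31G(d)//B3LYP-D3(BJ)/def2-SVP moves the barrier, counted from the complex of the two partners, by 0.7 kcal/mol, which counts as about the same, both in electronic energy in the gas phase. Next, set against B3LYP-D3(BJ)/def2-SVP, B3LYP-D3(BJ)/6-31G(d)//B3LYP-D3(BJ)/def2-SVP moves the barrier, counted from the complex of the two partners, by 1.0 kcal/mol, which counts as about the same, both in electronic energy in the gas phase. And for the third, set against B3LYP-D3(BJ)/def2-SVP, M06-2X/6-31G(d)//B3LYP-D3(BJ)/def2-SVP raises the barrier, counted from the complex of the two partners, by 1.3 kcal/mol, both in electronic energy in the gas phase.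

That leaves the other end of the path. Where does the step lead? It leads to the five-membered ring of `FC(F)C1=CCN(c2ccccc2)O1`.

The step has a -48.8 kcal/mol reaction energy in electronic energy between the minima at the two ends of the path at B3LYP-D3(BJ)/def2-SVP in the gas phase. The calculation finds a -50.6 kcal/mol reaction energy in electronic energy between the minima at the two ends of the path at ωB97M-V/def2-TZVP//B3LYP-D3(BJ)/def2-SVP in the gas phase.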